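In `c1ccc([N-:6][N+:7]#[CH:8])cc1.CN(C)[C:9]#[N:1]>>CN(C)[c:9]1[n:6](-c2ccccc2)[n:7][cH:8][n:1]1` the bonds to make are C8-N1, from the carbon end of one molecule to the cyano nitrogen of the other, and N6-C9, from the nitrogen that carries the phenyl ring to the cyano carbon; nothing is drawn as breaking outright, and the triple bonds C8-N7 and N1-C9 end up as bonds of the new ring. One molecule is a chain of three atoms with a phenyl ring on its end. C8 carries one hydrogen and a triple bond to N7. N7 is drawn with a positive charge and a single bond to N6. N6 is drawn with a negative charge and is bonded directly to the phenyl ring. The other molecule is a cyano group on a dimethylamino group: N1 is the bare end of the triple bond, and C9 carries the amine nitrogen with its two methyl groups. The product has one new five-membered ring of three nitrogens and two carbons. Its ring carbons bear the hydrogen and the dimethylamino group, one ring nitrogen bears the phenyl ring, and the formal charges are gone.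

The numbers of 55 reactions of our own computing, each, as drawn, a 1,3-dipolar cycloaddition of a nitrile imine to a nitrile, stand together on a card (a summary in numbers, counted over reactions of one class) of this reaction's class; these reactions all pair a nitrile imine with a nitrile whose cyano group stands on a saturated carbon or an aromatic ring, a cyanoformate ester, a carbamoyl cyanide, a sulfonyl cyanide, or an N,N-disubstituted cyanamide. The level is ωB97M-V/def2-TZVP//B3LYP-D3(BJ)/def2-SVP in the gas phase, the energies are electronic, and a barrier counts from the separated molecules. On the card the middle eight tenths of the barriers run from 2.1 kcal/mol to 8.5 kcal/mol, around a median of 5.7 kcal/mol. The card's test on itself: each member is left out in turn and given the median of the others; the mean absolute error is 2.3 kcal/mol, and 47% of the estimates lie within two kcal/mol. Left out in its turn, this reaction is given 5.8 kcal/mol. The calculation on this reaction itself puts the barrier at 3.5 kcal/mol. That lies inside the span of the card's middle eight tenths. The estimate is 2.3 kcal/mol too high; this miss is about as large as the card's mean error, 2.3 kcal/mol. At the saddle point, C8-N1: between 1.96 Å and 2.38 Å in eight of ten of the card's reactions, 2.11 Å by the card's estimate, 1.97 Å in the calculation; N6-C9: between 2.14 Å and 2.70 Å in eight of ten of the card's reactions, 2.34 Å by the card's estimate, 2.77 Å in the calculation. N6-C9 is the longer of the two forming bonds in the card's estimate and in the calculation alike.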